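In `CCC[C:5]#[N+:1][CH-:3][C:7](C)=[O:8]>>CCC[c:5]1[n:1][cH:3][c:7](C)[o:8]1`, the bond to make is C5-O8, and no bond has to break outright. The step drawn here, read from left to right, is a ring closure of a C-acyl nitrile ylide to an oxazole. On the left stands the ylide, an open chain: C5 bears the propyl group and is triple-bonded to N1, which carries the positive charge. N1 is joined to C3, a carbon with one hydrogen and the negative charge. C3 is joined to C7, a carbonyl carbon that also bears a methyl group and is double-bonded to O8, an oxygen with no other partner. On the right stands the oxazole, a five-membered ring of O8, C5, N1, C3 and C7 with no formal charge. C7-O8 drops to a single bond, and C3-C7 rises to a double bond. C5-N1, a triple bond on the left, is a ring bond on the right.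

A reaction energy is the difference between the reactant and the product, each at its lowest located minimum; electronic energies in the gas phase are used throughout; one set of geometries, optimised at B3LYP-D3(BJ)/def2-SVP, serves both levels. From B3LYP-D3(BJ)/def2-SVP to B3LYP-D3(BJ)/def2-TZVP this step's reaction energy goes from -38.5 kcal/mol to -36.9 kcal/mol: a shift of +1.6 kcal/mol. Among the 54 steps counted for this class, the shift has a median of +2.3 kcal/mol, eight of ten from +1.6 kcal/mol to +3.0 kcal/mol; this step is among those counted and lies at the lower end of that span. On a further step of the class, its reaction energy at B3LYP-D3(BJ)/def2-SVP plus 2.3 kcal/mol stands for the one at B3LYP-D3(BJ)/def2-TZVP, give or take 0.7 kcal/mol, as far as that span reaches from the median; the margin is on the shift between the two levels alone, not on how accurate either level is. For this step the rule yields -38.5 kcal/mol plus 2.3 kcal/mol, that is -36.2 kcal/mol; the value computed at B3LYP-D3(BJ)/def2-TZVP is -36.9 kcal/mol; the two values lie 0.7 kcal/mol apart, inside the margin; without the median shift the two values lie 1.6 kcal/mol apart. This step's reaction energy is better taken from ωB97M-V/def2-TZVP, which on the same geometries gives -47.2 kcal/mol.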